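Which groups sit at the atoms that react? In `CC(=O)O[C@@H:2]1[C:3](=O)[CH:6]=[C:5]1c1ccccc1>>CC(=O)O/[CH:2]=[C:5](\c1ccccc1)[CH:6]=[C:3]=O` an acetoxy group stands on C2 through its ester oxygen, and C2 also bears one hydrogen. A phenyl group stands on C5, the ring neighbour of C2. C3 carries the carbonyl oxygen, and C6 carries one hydrogen.

The step drawn here, read from left to right, is an electrocyclic ring opening of a cyclobutenone to a vinylketene.

How is the reactant joined up? Four carbons make up its ring, linked by C3-C2, C3-C6, C6-C5 and C5-C2. C6-C5 is the one carbon-carbon double bond of the ring, and it joins the carbon with the phenyl group to the carbon with the lone hydrogen. C3, the carbonyl carbon, stands between C2 and C6. C2 is the one saturated carbon of the ring and a stereocentre as drawn. The acetoxy group and the carbonyl group therefore sit on neighbouring ring carbons, and so do the acetoxy group and the phenyl group.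

Which bond breaks? C3-C2 breaks, the ring bond between the carbonyl carbon and the carbon with the acetoxy group. No new link between atoms forms, and the four ring carbons remain as an open chain running C2, C5, C6, C3.

Which bonds change their order? C5-C2 rises to a double bond. C3-C6 rises to a double bond. C6-C5 drops to a single bond. The bonds to the acetoxy group, the phenyl group and the carbonyl oxygen stand outside this list.

What is new in the product? In `CC(=O)O/[CH:2]=[C:5](/[CH:6]=[C:3]=O)c1ccccc1`, C3 now bears two double bonds, one to oxygen and one to C6, and C2 now bears its acetoxy group and hydrogen on a new double bond to C5.

Counted from the reactant at its lowest located minimum; in this class one molecule passes through the saddle point; all at B3LYP-D3(BJ)/def2-SVP, geometries and harmonic frequencies too, as an ideal gas at 298.15 K and 1 atm. A Gibbs free energy of activation adds to the electronic barrier the changes in zero-point energy, thermal enthalpy and, times minus the temperature, entropy. A correction of -2.5 kcal/mol leads from 23.6 kcal/mol in electronic energy to 21.1 kcal/mol in free energy. The entropy term alone comes to -0.7 kcal/mol: a single molecule keeps its translation and nearly all its rotation on the way to the saddle point. In the 606 reactions counted for this class the median correction is -1.8 kcal/mol, four in five from -2.4 kcal/mol to -1.3 kcal/mol; here it lies under that range. Taking 1.8 kcal/mol off the electronic barrier of each of these reactions gave the one in free energy to within 0.6 kcal/mol in at least four cases in five: the margin to keep. What the median correction gives here, 21.8 kcal/mol, misses the computed 21.1 kcal/mol by 0.7 kcal/mol: outside the margin.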